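`O=[C:5]=[CH:8]F.CCO[CH:4]=[CH2:1]`

Two carbon-carbon bonds have to be made, C8-C4 and C5-C1, and two carbon-carbon double bonds, C8-C5 and C1-C4, have to give way to single bonds in `O=[C:5]=[CH:8]F.CCO[CH:4]=[CH2:1]>>CCO[C@H:4]1[C@H:8](F)[C:5](=O)[CH2:1]1`. As drawn, from left to right, this step is a [2+2] cycloaddition of a ketene with an alkene to a cyclobutanone.

The ketene `O=[C:5]=[CH:8]F` has a cumulated core of oxygen, C5 and C8. C5 is the central carbon, doubly bonded both to oxygen and to C8, and it bears no hydrogen. C8 is the terminal carbon and bears one fluorine and one hydrogen. The alkene `[CH2:1]=[CH:4]OCC` carries an ethoxy group: C4 bears the ethoxy oxygen and one hydrogen, and C1 is a methylene end with two hydrogens. Neither molecule carries a formal charge, and the two share no bond at the start.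

The labels fix the pairing of the atoms. C8, the fluorine-bearing carbon of the ketene, bonds to C4, the ethoxy-bearing carbon of the alkene, and C5 bonds to C1. C8-C5 drops to a single bond, and C1-C4 drops to a single bond. The carbon-oxygen double bond at C5 stands on both sides of the drawn reaction, and the ethyl chain is untouched. No bond breaks outright, and every atom of both molecules ends up in the one product.

The product `CCO[C@@H:4]1[CH2:1][C:5](=O)[C@H:8]1F` holds a new four-membered ring of C4, C8, C5 and C1, all carbon. C5 is now a ring ketone carbon and C1 a ring methylene, while C8 with its fluorine and C4 with its ethoxy group are stereocentres, each drawn with a defined configuration.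

Barriers from the separated molecules, in electronic energy, in the gas phase, on geometries optimised at B3LYP-D3(BJ)/def2-SVP. This step's barrier is 2.5 kcal/mol at B3LYP-D3(BJ)/def2-SVP and 7.4 kcal/mol at ωB97M-V/def2-TZVP: it moves by +4.9 kcal/mol. The class's own record, 87 steps computed alike: a median move of +5.5 kcal/mol, eight of ten from +4.8 kcal/mol to +6.7 kcal/mol: this step lies inside that span. What to allow for on a next step of this class computed alike: 1.2 kcal/mol around the barrier at B3LYP-D3(BJ)/def2-SVP with the class's median added, as in eight of ten or more of these steps. On this step itself 2.5 kcal/mol with the median added gives 8.0 kcal/mol, 0.6 kcal/mol from the 7.4 kcal/mol at ωB97M-V/def2-TZVP: within that allowance; taken as it is, the barrier at B3LYP-D3(BJ)/def2-SVP misses that at ωB97M-V/def2-TZVP by 4.9 kcal/mol; this step is itself among the 87 steps counted.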